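The bonds to be made and broken can be read off `C[C:1]#[C:9][C@@H:5](c1ccoc1)[O:3][CH:7]=[CH2:6]>>C[C:1]([CH2:6][CH:7]=[O:3])=[C:9]=[CH:5]c1ccoc1`: C6-C1 forms and O3-C5 breaks.

What happens to the rest of the skeleton? In the reactant, O3 links C5 to the vinyl group made of C7 and C6, and C5 also carries the furan ring and the alkyne, whose outer carbon C1 bears the methyl group. In the product, C7-O3 rises to a double bond, which gives the aldehyde, and C6-C7 drops to a single bond. C5-C9 rises to a double bond, and C9-C1 goes from triple to double. C1, C9 and C5 then make up the allene.

What kind of step joins these changes? At the transition state the reacting atoms form a ring of six atoms: C1, C9, C5, O3, C7 and C6.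

As drawn, from left to right, this step is a propargyl Claisen-type [3,3]-sigmatropic rearrangement to an allene. In the computed transition state, the group on the carbon losing its bond to oxygen is pseudo-axial: seen along the breaking bond, it lies nearer than that carbon's hydrogen to the carbon beyond the oxygen; the pseudo-equatorial arrangement was not computed, so this barrier is that of the pseudo-axial arrangement alone and is not shown to be the reaction's lowest.

How high is the saddle point of this step, and does its height stay put when the kind of energy is changed? Both questions need a common footing. For the answers, unless something else is named, an energy here is an electronic energy at ωB97M-V/def2-TZVP on geometries from B3LYP-D3(BJ)/def2-SVP in the gas phase, and a barrier is counted from the minimum at the reactant end of the path. The climb from `C=CO[C@@H](C#CC)c1ccoc1` to the saddle point comes out as a 30.2 kcal/mol barrier in electronic energy above the minimum at the reactant end of the path at ωB97M-V/def2-TZVP//B3LYP-D3(BJ)/def2-SVP in the gas phase.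

What happens once the vibrations are counted? The zero-point energy enters at this point, and the calculation places the step at a 28.9 kcal/mol barrier in electronic energy with zero-point energy above the minimum at the reactant end of the path at ωB97M-V/def2-TZVP//B3LYP-D3(BJ)/def2-SVP in the gas phase. Thermal terms come next, and the step has a 28.3 kcal/mol barrier in enthalpy above the minimum at the reactant end of the path at ωB97M-V/def2-TZVP//B3LYP-D3(BJ)/def2-SVP in the gas phase. Free energy, with every vibration harmonic, brings a 32.0 kcal/mol barrier in free energy (harmonic, 1 atm) above the minimum at the reactant end of the path at ωB97M-V/def2-TZVP//B3LYP-D3(BJ)/def2-SVP in the gas phase.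

How much of that rests on the soft vibrations? The treatment of low modes after Grimme gives each vibration an entropy between that of a harmonic oscillator and that of a free rotor, the closer to the rotor the softer the vibration, while zero-point energy and enthalpy stay harmonic. With that treatment the step stands at a 30.4 kcal/mol barrier in free energy (low modes after Grimme, 1 atm) above the minimum at the reactant end of the path at ωB97M-V/def2-TZVP//B3LYP-D3(BJ)/def2-SVP in the gas phase.

Last comes the standard state. Under the other standard state, harmonic free energy carries a 32.0 kcal/mol barrier in free energy (harmonic, 1 M) above the minimum at the reactant end of the path at ωB97M-V/def2-TZVP//B3LYP-D3(BJ)/def2-SVP in the gas phase. The low-mode treatment carries a 30.4 kcal/mol barrier in free energy (low modes after Grimme, 1 M) above the minimum at the reactant end of the path at ωB97M-V/def2-TZVP//B3LYP-D3(BJ)/def2-SVP in the gas phase.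

Where does the step lead, with the aldehyde and the allene in place in `CC(=C=Cc1ccoc1)CC=O`? The step has a reaction energy of -22.6 kcal/mol in electronic energy between the minima at the two ends of the path at ωB97M-V/def2-TZVP//B3LYP-D3(BJ)/def2-SVP in the gas phase. The geometry level gives a reaction energy of -25.2 kcal/mol in electronic energy between the minima at the two ends of the path at B3LYP-D3(BJ)/def2-SVP in the gas phase.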